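How far can the median of a class stand in for one of its members? Let us try it on one case, and you will see the answer in numbers at the end.

Start with the drawings. The reactant is `C[C@@:2](O)([N:3](O)O)[CH2:6][OH:5]` and the product is `C[C:2](O)([OH:5])[CH2:6][N:3](O)O`. Look at C2 in the reactant. It carries a methyl group, a hydroxyl group, the nitrogen N3 with its two hydroxyl groups, and the methylene carbon C6, which in turn holds O5. Now look at the product. What has changed? N3 and O5 have traded places across the two neighbouring carbons. C6-N3 forms and C2-O5 forms, while C6-O5 breaks and C2-N3 breaks. The four reacting atoms C2, N3, C6 and O5 make a ring of four atoms at the transition state.

To which group of reactions does this one belong, and over what are its statistics counted? The members of the class share this much: C6-N3 and C2-O5 form, and C6-O5 and C2-N3 break, from one reactant molecule, in the RGD1 data set, computed anew at B3LYP-D3(BJ)/def2-SVP. Nothing else is shared by rule. The numbers of the class are counted over the 52 reactions of this class from the RGD1 data set that we have computed anew, each with a path of our own that joins its two ends.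

Before you lean on such a card, ask how close it comes when tried on its own reactions. A word on conventions is due here: what follows is electronic energy at ωB97M-V/def2-TZVP on geometries from B3LYP-D3(BJ)/def2-SVP in the gas phase wherever nothing else is named, with each barrier counted from the minimum at the reactant end of the path. Tested in that way, the card shows a mean absolute error of 4.8 kcal/mol for the card's own estimate of the barrier in electronic energy (the median of the other members), each member left out in turn.

Now the anchor itself. Where does the middle of the class lie? The card has a median barrier of the class of 80.5 kcal/mol in electronic energy above the minimum at the reactant end of the path. How wide is the spread around it? At one end you find a 10th-percentile barrier of the class of 74.3 kcal/mol. At the other end stands a 90th-percentile barrier of the class of 88.6 kcal/mol.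

What does this say for our molecule when it is taken out of the count? Here the class card's estimate of 80.3 kcal/mol for the barrier in electronic energy above the minimum at the reactant end of the path at ωB97M-V/def2-TZVP//B3LYP-D3(BJ)/def2-SVP in the gas phase, made without this reaction, came out 1.1 kcal/mol too low. The number against which that is held is this reaction's own, for which the calculation finds a barrier of 81.4 kcal/mol in electronic energy above the minimum at the reactant end of the path at ωB97M-V/def2-TZVP//B3LYP-D3(BJ)/def2-SVP in the gas phase. Between the two ends of the path you get a reaction energy of -4.0 kcal/mol in electronic energy between the minima at the two ends of the path at ωB97M-V/def2-TZVP//B3LYP-D3(BJ)/def2-SVP in the gas phase.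

An energy is one thing; does the card do as well for the geometry of the saddle point? Take the bonds in turn, and keep in mind what the optimised saddle point has, namely 2.21 Å for C6-N3 and 1.97 Å for C2-O5 and 1.73 Å for C6-O5 and 2.62 Å for C2-N3 at the transition state. For the new bond to nitrogen, the class card's estimate of 1.69 Å for C6-N3 at the transition state, made without this reaction, came out 0.52 Å too short. For the new bond to oxygen, the class card's estimate of 2.27 Å for C2-O5 at the transition state, made without this reaction, came out 0.30 Å too long. Within the class that bond runs between a 10th-percentile C2-O5 length of 1.78 Å at the transition states of the class and a 90th-percentile C2-O5 length of 2.43 Å. For the old bond to oxygen, the class card's estimate of 2.32 Å for C6-O5 at the transition state, made without this reaction, came out 0.59 Å too long. That leaves the old bond to nitrogen, for which the class shows a 90th-percentile C2-N3 length of 2.30 Å at the transition states of the class. For that bond in our reaction, the class card's estimate of 1.68 Å for C2-N3 at the transition state, made without this reaction, came out 0.94 Å too short.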